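The path starts at the reactant end, where every bond of the ring still stands as drawn. The whole step reads `COC(=O)[C:6]1=[C:7](OC(C)=O)[N:1](C)[C:8](=[O:10])[C:2]1=[O:4]>>COC(=O)[C:6](/[C:7](OC(C)=O)=[N:1]/C)=[C:2]=[O:4].[C-:8]#[O+:10]`. As drawn, from left to right, this step is a loss of carbon monoxide from a pyrrole-2,3-dione to an imidoylketene.

The reactant `COC(=O)[C:6]1=[C:7](OC(C)=O)[N:1](C)[C:8](=[O:10])[C:2]1=[O:4]` is built on a five-membered ring. Going round it from the nitrogen, the ring atoms are N1, C8, C2, C6 and C7, and C7 is bonded back to N1. N1 carries a methyl group, so the ring nitrogen has three carbon neighbours: C7, C8 and the methyl carbon. C8 and C2 are neighbouring carbonyl carbons, C8 with its oxygen O10 and C2 with its oxygen O4. C8 bears nothing beyond N1, C2 and O10. The one carbon-carbon double bond of the ring joins C6 to C7. C6 bears a methyl ester group, attached through the ester carbonyl carbon. C7 bears an acetoxy group, attached through oxygen, and is also bonded to N1, so this carbon stands between the ring nitrogen and the ring double bond.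

Two bonds break, and both of them end at C8: N1-C8 and C8-C2. No bond forms between atoms that were apart in the reactant. The two breaks free C8 and O10 from the ring as the small product `[C-:8]#[O+:10]`, and C8-O10, a double bond as drawn in the reactant, becomes the triple bond of carbon monoxide. The ring is thereby opened, and the four ring atoms left behind make up an open chain running N1, C7, C6, C2. Along this chain the drawn bonds shift. N1-C7 rises to a double bond, C6-C7 drops to a single bond, and C2-C6 rises to a double bond. C2 is now the middle carbon of a ketene unit, bonded doubly to C6 on one side and to O4 on the other. The organic product is `C/[N:1]=[C:7](\OC(C)=O)[C:6](=[C:2]=[O:4])C(=O)OC`. The groups stay where they were: the methyl group on N1, the acetoxy group on C7 and the methyl ester group on C6. C6 thus carries the ester group and the imidoyl carbon C7 beside its double bond to C2.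

How far a bond has come means the share that it has made of its change in Wiberg bond order between the path's two ends; energies are electronic, at B3LYP-D3(BJ)/def2-SVP, in the gas phase, counted from the minimum at the reactant end of the path. 42.4 kcal/mol up to the saddle point, +30.6 kcal/mol from end to end of the path. At the saddle point N1-C8 measures 2.12 Å (bond order 0.28) and C8-C2 measures 2.23 Å (bond order 0.26). The 49 steps of its class, computed alike, have a median of 75% for how far the two breaking bonds have come at the saddle point, and eight of ten lie between 71% and 78%; here it is 72% on the mean: this step lies at the lower edge of that span, within a point of its end. Halved at the median of their reaction energies, +39.7 kcal/mol, these steps show a median of 73% at the saddle points of the less uphill half and of 75% in the other half: in this class the bonds have come less far at the saddle points of the less uphill steps; this step is of the less uphill half. Beside two other classes computed alike, from the most downhill on, each with its median reaction energy and the median of how far the bonds have come at its saddle points: a 1,3-dipolar cycloaddition of a nitrile ylide to an alkyne, 46 steps: -91.5 kcal/mol, 16%; a [3,3]-sigmatropic rearrangement of an allylic cyanate or thiocyanate to an isocyanate or isothiocyanate, 162 steps: -29.8 kcal/mol, 38%; this step's class, 49 steps: +39.7 kcal/mol, 75%. A next step of this step's class has 4 points to allow for around the class's median: eight of ten or more of its steps keep within that; less far the less uphill that next step is. B3LYP-D3(BJ)/def2-SVP puts this step's reaction energy too high: on the same geometries ωB97M-V/def2-TZVP gives +22.0 kcal/mol. At ωB97M-V/def2-TZVP the median reaction energy for this step's class would be about +31 kcal/mol in place of +39.7 kcal/mol.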